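The groups at the reacting atoms can be read off the step as drawn: `[CH:1]#[N+:9][NH-:4].c1coc([CH:3]=[O:7])n1>>c1coc([C@@H:3]2[NH:4][N:9]=[CH:1][O:7]2)n1`. As drawn, from left to right, this step is a 1,3-dipolar cycloaddition of a nitrile imine to a carbonyl group. The nitrile imine `[CH:1]#[N+:9][NH-:4]` is a chain of three heavy atoms and carries no substituent beyond hydrogen. Its carbon end, C1, bears one hydrogen and is joined by a triple bond to N9, the central nitrogen, which carries the formal positive charge. N9 is joined by a single bond to N4, the other end of the chain, which bears one hydrogen and the formal negative charge. The partner `[O:7]=[CH:3]c1ncco1` is an aldehyde on an oxazole ring. Its carbonyl carbon, C3, bears one hydrogen and the double bond to O7, and its third bond runs to the ring carbon that stands between the ring oxygen and the ring nitrogen. That five-membered ring is attached directly to one of the two carbonyl atoms, and O7 bears nothing beyond C3. Two bonds form between the molecules: N4-C3 joins the negatively charged end of the chain to the carbonyl carbon, and C1-O7 joins the carbon end to the carbonyl oxygen. C1-N9 drops to a double bond, and O7-C3 drops to a single bond. No bond of the oxazole ring stands among those that change. What is new in the product `[CH:1]1=[N:9][NH:4][C@@H:3](c2ncco2)[O:7]1` is a five-membered ring of C1, N9, N4, C3 and O7, free of formal charges. C3 now bears hydrogen, O7, N4 and the oxazole ring, and it is a stereocentre, drawn with one configuration. On geometries from B3LYP-D3(BJ)/def2-SVP throughout: electronic energies in the gas phase, with barriers from the separated molecules. The barrier of this step: 6.4 kcal/mol at M06-2X/def2-TZVP; 4.8 kcal/mol at ωB97M-V/def2-TZVP; the move, -1.6 kcal/mol. Among the 35 steps of its class computed alike the median move is -2.0 kcal/mol; between -3.3 kcal/mol and -1.5 kcal/mol lie eight of ten: this step lies inside that span. In eight of ten or more of these steps the class's median, added to the barrier at M06-2X/def2-TZVP, gave the barrier at ωB97M-V/def2-TZVP to within 1.3 kcal/mol: on a next step of the class computed alike allow for that much. This step's own sum, 4.4 kcal/mol, misses its barrier at ωB97M-V/def2-TZVP by 0.4 kcal/mol: within the allowance; taken as it is, the barrier at M06-2X/def2-TZVP misses that at ωB97M-V/def2-TZVP by 1.6 kcal/mol; this step is itself among the 35 steps counted.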